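The bonds to make and break in `C/[N:4]=[C:8](\C1OCCO1)[O:1][c:2]1ccccc1>>C[N:4]([C:8](C1OCCO1)=[O:1])[c:2]1ccccc1` are plain enough: C2-N4 forms and C2-O1 breaks. Take the left side first. It is an aryl imidate: the phenyl ring is bonded to O1 through its carbon C2, O1 is bonded to C8, and C8 carries a double bond to N4. N4 bears a methyl group, and the third substituent on C8 is a dioxolane, a five-membered ring with two oxygens, joined through its acetal carbon.

Now the right side. The phenyl ring is bonded to N4 through the same carbon C2, so N4 now carries three carbons: the methyl carbon, C2 and C8. O1 no longer carries the aryl group and remains on C8 as the carbonyl oxygen. That makes a tertiary amide, with the dioxolane still in place on C8.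

The other two bonds of the reacting atoms change as well. O1-C8 rises to a double bond and C8-N4 drops to a single bond, so the carbon-nitrogen double bond of the imidate is traded for the carbonyl of the amide. O1 and N4 are both bonded to C8, so C2 passes between two neighbours of one carbon. One molecule goes in and one comes out, with the same atoms on both sides: this is an isomerisation. The methyl group, the dioxolane and the other five carbons of the phenyl ring keep their bonds. What I want from the calculation is the height of the pass between imidate and amide.

Each number in a solvent rests on single points at the gas-phase geometries, in electronic energy at B3LYP-D3(BJ)/def2-SVP, and is set against the gas phase; the barrier is counted from the minimum at the reactant end of the path; up to 0.5 kcal/mol counts as about the same. The pass in question carries C2 from O1 to N4. In the calculation, the passage from imidate to amide has a barrier of 40.9 kcal/mol in the gas phase. The imidate stands at the reactant end of that path and the amide at the other. For acetonitrile, the conductor-like model lowers the barrier by 0.8 kcal/mol; SMD lowers it by 1.3 kcal/mol. C2 keeps its place in the phenyl ring on both sides of the step. For toluene, the conductor-like model lowers the barrier by 0.4 kcal/mol; SMD lowers it by 1.0 kcal/mol: the first counts as about the same as in the gas phase. The methyl group stays on N4 on both sides of the step. Acetonitrile and toluene leave the barrier about where the other does, 0.4 kcal/mol apart, both in the conductor-like model. The dioxolane ring stays on C8 on both sides as well. By charge is meant the IAO charge. The labelled atoms are, as drawn, the oxygen O1, the phenyl carbon C2, the nitrogen N4 and the carbon C8: C2-N4 forms, C2-O1 breaks, O1-C8 rises to a double bond and C8-N4 drops to a single bond. The labelled atoms bear about as much charge, whatever its sign, at the transition state as at the reactant end of the path. In every 100 steps computed alike whose labelled atoms bear about as much charge, signs aside, at the transition state, acetonitrile in the conductor-like model lowers the barrier in 46, raises it in 18 and leaves it about the same in 36: this step belongs to the 46 with the lower barrier; in SMD acetonitrile lowers this step's barrier.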